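`c1ccc([NH2+:8][BH3-:9])cc1.C/[CH:3]=[N:7]/C>>c1ccc([NH:8][BH2:9])cc1.C[CH2:3][NH:7]C`

`COC[NH2+:8][BH3-:9].C/[CH:3]=[N:7]/C>>COC[NH:8][BH2:9].C[CH2:3][NH:7]C`

Taken from left to right as drawn, the one reaction is a transfer of two hydrogens from an amine borane to an imine and so is the other.

The same imine, `C/[CH:3]=[N:7]/C`, stands on the left-hand side of both reactions, with a methyl group on C3 and another on N7. Beside it stands an amine borane in which N8 carries H8 and is joined to B9, and B9 carries H9. The right-hand side of both reactions holds the amine `C[CH2:3][NH:7]C` and a compound in which N8 and B9 remain joined. H8-N7 and H9-C3 are new bonds on the right-hand side. H8-N8 and B9-H9 are lost. C3-N7 drops to a single bond. N8 and B9 bear formal charges on the left-hand side and none on the right-hand side.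

The one group that is changed stands on N8, an atom whose bonds change, and it stays there on both sides. In the phenyl member, `[BH3-:9][NH2+:8]c1ccccc1` gives `[BH2:9][NH:8]c1ccccc1`, and a ring carbon is bonded directly to N8. In the methoxymethyl member, `[BH3-:9][NH2+:8]COC` gives `[BH2:9][NH:8]COC`. Here a methylene carbon is bonded to N8, the oxygen lies one atom beyond that carbon, and a methyl group ends the chain.

Reactants and products keep their gas-phase structures, and the solvent model is applied to these in a single-point calculation; the level B3LYP-D3(BJ)/def2-SVP and electronic energy are common to the four reaction energies; both reaction energies are defined alike: the difference between the separate, relaxed molecules of the two sides, with the left-hand side subtracted; which member has the lower, that is the more negative, reaction energy is said only for differences above 1.0 kcal/mol.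

The reaction energies in the gas phase are -30.6 kcal/mol (the phenyl member) and -26.5 kcal/mol (the methoxymethyl member): a difference of 4.1 kcal/mol, and the phenyl member lies lower.

In a conductor-like polarizable continuum model of toluene the reaction energy of the phenyl member is -25.2 kcal/mol and that of the methoxymethyl member -21.7 kcal/mol; the difference comes to 3.5 kcal/mol, and the lower value belongs to the phenyl member.

Subtracting the phenyl member's reaction energy from the methoxymethyl member's gives the energy of a formal exchange: the methoxymethyl member's reaction forwards, the phenyl member's backwards.

Between the gas phase and the conductor-like model of toluene the shifts in reaction energy are +5.4 kcal/mol for the phenyl member, +4.8 kcal/mol for the methoxymethyl member; that takes the difference from +4.1 kcal/mol to +3.5 kcal/mol: a change of 0.6 kcal/mol.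

Within the class (151 counted pairs from 125 reactions), by size, reaction energies shift by 6.0 kcal/mol in the median and differences change by 0.3 kcal/mol; eight in ten differences change by no more than 0.6 kcal/mol; 95 pairs can be ranked in the gas phase, and in the conductor-like model of toluene the ranking is unchanged in 93, reversed in none and lost, as too close, in 2; this pair is part of that count.

If a further pair from the class is to be judged, take the difference in the conductor-like model of toluene to be its value in the gas phase: within 0.6 kcal/mol of that value eight times out of ten; the lower member stays the lower in 93 of 95 pairs that can be ranked; the 0.3 kcal/mol of a difference compares with 6.0 kcal/mol for a reaction energy on its own: at least double; the counts compare one setting with the other and give no verdict on the continuum model.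

For this pair the rule is off by 0.6 kcal/mol, a miss within the 0.6 kcal/mol that covers eight pairs in ten; the ranking is the same both times: the phenyl member lies lower in the gas phase and in the conductor-like model of toluene.

How often such an estimate holds was counted on some computed cases of the class; for further cases it may hold less often.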